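`C[C:9](C[C:5](N)([NH2:4])[CH2:8]O)=[O:3]`

Two bonds have to be made and two broken in this step. C8-C9 forms and O3-H4 forms; C5-C8 breaks and N4-H4 breaks. Alongside them, C5-N4 rises to a double bond and C9-O3 drops to a single bond. The starting material `C[C:9](=[O:3])C[C:5](N)([NH2:4])[CH2:8]O` carries a ketone at C9 and, one methylene group away, a carbon C5 that bears two amino groups and the hydroxymethyl group C8. In the labelled form, `C[C:9](C[C:5](N)([NH2:4])[CH2:8]O)=[O:3]`, the hydroxymethyl carbon leaves C5 and is taken up by the carbonyl carbon, while H4 passes from the amino nitrogen N4 to the carbonyl oxygen O3. What results is `[H]/[N:4]=[C:5](\N)C[C:9](C)([OH:3])[CH2:8]O`, an amidine with a tertiary alcohol at C9. At the saddle point the reacting atoms form a ring of six atoms.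

The saddle point and the minima on both sides of it were optimised at B3LYP-D3(BJ)/def2-SVP in the gas phase; each further level enters as a single point on those structures. Two questions remain open for a reader who meets such a barrier quoted in a paper. How high is the barrier of this migration? By how much does the number differ when the level is exchanged? On the convention, what follows is electronic energy at B3LYP-D3(BJ)/def2-SVP in the gas phase wherever nothing else is named, with each barrier counted from the minimum at the reactant end of the path.

The shifts are taken before the absolute values. For the first of the two further levels, going from B3LYP-D3(BJ)/def2-SVP to M06-2X/def2-TZVP//B3LYP-D3(BJ)/def2-SVP, in electronic energy in the gas phase, raises the barrier, counted from the minimum at the reactant end of the path, by 7.9 kcal/mol. For the second, going from B3LYP-D3(BJ)/def2-SVP to ωB97M-V/def2-TZVP//B3LYP-D3(BJ)/def2-SVP, in electronic energy in the gas phase, raises the barrier, counted from the minimum at the reactant end of the path, by 8.2 kcal/mol.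

These statements concern this one saddle point and these three levels, and nothing beyond them is shown. With the levels taken in that order, the barrier in electronic energy above the minimum at the reactant end of the path in the gas phase, always with the saddle point and the minima on both sides as optimised at B3LYP-D3(BJ)/def2-SVP, comes to 58.8 kcal/mol at B3LYP-D3(BJ)/def2-SVP, 66.8 kcal/mol at M06-2X/def2-TZVP and 67.0 kcal/mol at ωB97M-V/def2-TZVP.

The reaction energies form a separate matter. The geometry's own level yields a -1.1 kcal/mol reaction energy in electronic energy between the minima at the two ends of the path at B3LYP-D3(BJ)/def2-SVP in the gas phase. Next comes a -2.1 kcal/mol reaction energy in electronic energy between the minima at the two ends of the path at M06-2X/def2-TZVP//B3LYP-D3(BJ)/def2-SVP in the gas phase. The series closes with a -0.8 kcal/mol reaction energy in electronic energy between the minima at the two ends of the path at ωB97M-V/def2-TZVP//B3LYP-D3(BJ)/def2-SVP in the gas phase.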